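`Cc1cccc([C:8]#[N+:2][S-:3])c1.C[C:1]#[CH:5]>>Cc1cccc(-[c:8]2[n:2][s:3][c:1](C)[cH:5]2)c1`

`Cc1cccc([C:8]#[N+:2][S-:3])c1.CS[C:1]#[CH:5]>>CS[c:1]1[s:3][n:2][c:8](-c2cccc(C)c2)[cH:5]1`

One class holds both reactions shown: taken from left to right as drawn, either one is a 1,3-dipolar cycloaddition of a nitrile sulfide to an alkyne.

Single change between the two: the group on C1 of the alkyne, a methyl group in the methyl member and a methylthio group in the methylthio member. Left-hand side of each: two molecules. One is the same nitrile sulfide in both, the chain C8, N2, S3, with a formal plus charge on N2, a formal minus charge on S3 and a tolyl ring on C8. The other is the alkyne, whose end C5 carries hydrogen and whose end C1 carries the group. Right-hand side of each: one molecule, with a five-membered ring of one sulfur, one nitrogen and three carbons, and no formal charges. New on the right: C8-C5 forms and S3-C1 forms, closing the ring S3, N2, C8, C5, C1. No linked pair of atoms is separated. C8-N2 and C5-C1, drawn triple on the left, are ring bonds on the right. The changed group stands directly on C1, an atom with a new bond, on both sides: at the alkyne end on the left, on a ring carbon next to S3 and C5 on the right. In the methylthio member, the group's sulfur is the atom attached to C1, and its methyl carbon is attached to that sulfur.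

What is compared throughout is the electronic reaction energy at B3LYP-D3(BJ)/def2-SVP; either member's reaction energy is a difference between the separate, relaxed molecules of the two sides: right-hand side less left-hand side; which member has the lower, that is the more negative, reaction energy is said only for differences above 1.0 kcal/mol; the four numbers rest on the structures optimised in the gas phase.

The methyl member's reaction energy in the gas phase amounts to -78.8 kcal/mol, the methylthio member's to -81.0 kcal/mol; the methylthio member's reaction energy is the lower of the two, by 2.2 kcal/mol.

For the reaction energy in a conductor-like polarizable continuum model of toluene the calculation returns -77.0 kcal/mol for the methyl member and -79.4 kcal/mol for the methylthio member, so that the methylthio member lies 2.4 kcal/mol lower.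

Run the methylthio member's reaction forwards and the methyl member's backwards, on paper: the energy of that exchange is the methylthio member's reaction energy less the methyl member's.

Between the gas phase and the conductor-like model of toluene the shifts in reaction energy are +1.8 kcal/mol for the methyl member, +1.6 kcal/mol for the methylthio member; with its sign, the difference is -2.2 kcal/mol before and -2.4 kcal/mol after the change, 0.2 kcal/mol apart.

For this class the count runs over 363 pairs, which draw on 281 reactions: signs aside, the median is 1.8 kcal/mol for a reaction energy's shift and 0.2 kcal/mol for a difference's change, and 0.6 kcal/mol bounds the change in eight pairs out of ten; a lower member is named in the gas phase in 186 pairs; in the conductor-like model of toluene that member stays lower in 176, gives way in none, and the call is too close in 10; that count includes this pair.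

Looking ahead to the next pair of this class, the difference in the gas phase serves as the estimate in the conductor-like model of toluene, to within 0.6 kcal/mol eight times out of ten; in 176 of the 186 ranked pairs the lower member stays the same; for a single reaction energy the median shift is 1.8 kcal/mol, two times the difference's 0.2 kcal/mol or more; the counts compare one setting with the other and give no verdict on the continuum model.

For this pair the rule is off by 0.2 kcal/mol, a miss within the 0.6 kcal/mol that covers eight pairs in ten; in the gas phase as in the conductor-like model of toluene, the lower reaction energy belongs to the methylthio member.

How often such an estimate holds was counted on some computed cases of the class; for further cases it may hold less often.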